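`CC(C)(C)[C:7]1=[C:3](C)[CH2:1][CH:6]=[CH:2][CH2:4]1`

A tert-butyl group sits on C7 and a methyl group on C3, and a ring double bond joins these two carbons in `CC1=C(C(C)(C)C)CC=CC1`. The step as drawn is `CC(C)(C)[C:7]1=[C:3](C)[CH2:1][CH:6]=[CH:2][CH2:4]1>>CC(C)(C)[c:7]1[c:3](C)[cH:1][cH:6][cH:2][cH:4]1.[H][H]`. As drawn, from left to right, this step is a loss of dihydrogen from a cyclohexa-1,4-diene to an arene. The reacting carbons are C4, the ring neighbour of C7, and C1, the ring neighbour of C3. Each is a ring methylene carbon with two hydrogens, and the hydrogens that react are H4 on C4 and H1 on C1. C4 and C1 stand opposite each other in the ring. The other ring neighbour of C4 is C2, that of C1 is C6, and these two carbons, each bearing one hydrogen, share the other ring double bond, C6-C2. The reactant side holds one molecule, the diene. The product side holds two: the arene `C[c:3]1[cH:1][cH:6][cH:2][cH:4][c:7]1C(C)(C)C`, with its methyl and tert-butyl groups on neighbouring ring carbons, and dihydrogen `[H][H]`. H4-H1 is the one new bond, and C4-H4 and C1-H1 are gone. C4-C7, C4-C2, C3-C1 and C1-C6, each drawn single in the diene, gain double-bond character in the arene. C7-C3 and C6-C2, drawn double in the diene, are arene ring bonds on the product side. The geometries come from B3LYP-D3(BJ)/def2-SVP and stay the same at both levels; the energies are electronic, in the gas phase; a reaction energy is the difference between the separate, relaxed molecules of the two sides. The reaction energy of this step is -2.6 kcal/mol at B3LYP-D3(BJ)/def2-SVP, -0.2 kcal/mol at ωB97M-V/def2-TZVP: a shift of +2.4 kcal/mol. For this class (117 counted steps), the median shift is +2.7 kcal/mol and eight of ten fall between +2.3 kcal/mol and +3.5 kcal/mol; this step, one of those counted, lies inside that span. With a further step of this class in hand, add 2.7 kcal/mol to its reaction energy at B3LYP-D3(BJ)/def2-SVP to estimate the one at ωB97M-V/def2-TZVP, with a margin of 0.8 kcal/mol, that span's farthest reach from its median; the margin is on the shift between the two levels alone, not on how accurate either level is. This step by the rule: -2.6 kcal/mol plus 2.7 kcal/mol comes to 0.1 kcal/mol, where ωB97M-V/def2-TZVP gives -0.2 kcal/mol; the difference, 0.3 kcal/mol, is inside the margin.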